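The nitrile ylide `C[C:7]#[N+:5][CH2-:9]` carries a methyl group on C7 and two hydrogens on its terminal carbon C9, with the formal positive charge on N5 and the formal negative charge on C9. The aldehyde `CC/[CH:4]=[CH:6]/C=O` has a carbon-carbon double bond between C4 and C6: C4 bears an ethyl group and C6 bears the formyl group. Each alkene carbon is therefore substituted, and the two ends of the ylide can meet the two ends of the double bond in two ways. In both ways C4-C6 drops to a single bond and N5-C7 drops from a triple to a double bond. Both products as drawn hold a five-membered ring. On the formyl-bearing carbon at unsubstituted carbon path, C6 bonds to the methylene end C9 and C4 bonds to the methyl-bearing C7: C9-C6 and C7-C4 form, and the reaction is `C[C:7]#[N+:5][CH2-:9].CC/[CH:4]=[CH:6]/C=O>>CC[C@H:4]1[C:7](C)=[N:5][CH2:9][C@@H:6]1C=O`. On the formyl-bearing carbon at substituted carbon path, C6 bonds to C7 and C4 bonds to C9: C7-C6 and C9-C4 form, and the reaction is `C[C:7]#[N+:5][CH2-:9].CC/[CH:4]=[CH:6]/C=O>>CC[C@H:4]1[CH2:9][N:5]=[C:7](C)[C@@H:6]1C=O`.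

The forecaster reasoned that C9 would be the more nucleophilic end of the ylide, with the negative charge sitting mainly there. The forecaster thought that the empty orbital of the aldehyde would have its largest lobe on C4. The forecaster argued that C9 should attack C4 in the manner of a conjugate addition, and that the formyl group would stabilise the charge developing on C6 as that carbon closed onto C7. The forecaster reasoned that the reverse pairing would run against this polarization and would set the methyl-bearing C7 against the ethyl-bearing C4. The forecaster judged that the approach of an unsubstituted methylene end to C4 would cost little. The forecaster expected that the formyl-bearing carbon at substituted carbon path would have the lower barrier.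

What follows is electronic energy at ωB97M-V/def2-TZVP on geometries from B3LYP-D3(BJ)/def2-SVP in the gas phase wherever nothing else is named, with each barrier counted from the separated molecules. The blind forecast that the formyl-bearing carbon at substituted carbon path would have the lower barrier does not hold: the barrier in electronic energy above the separated molecules at ωB97M-V/def2-TZVP//B3LYP-D3(BJ)/def2-SVP in the gas phase on the formyl-bearing carbon at substituted carbon path, 1.3 kcal/mol, and that on the formyl-bearing carbon at unsubstituted carbon path, 1.5 kcal/mol, are about the same.

Lengths and bond orders describe each saddle point, and the bond orders are of Wiberg's kind, in the IAO basis, at B3LYP-D3(BJ)/def2-SVP. The formyl-bearing carbon at unsubstituted carbon path comes first, with the carbonyl group turned s-trans to the reacting C4-C6 double bond in its transition state. C7-C4 at the transition state of the formyl-bearing carbon at unsubstituted carbon path, 2.34 Å, is shorter than C9-C6, 2.73 Å. On this path C7-C4 stands at 25% of its change in bond order at the transition state of the formyl-bearing carbon at unsubstituted carbon path, and C9-C6 stands at 13% of its change in bond order. The formyl-bearing carbon at substituted carbon path also has the carbonyl group turned s-trans to C4-C6 in its transition state, with the pairing of the atoms reversed. C9-C4 at the transition state of the formyl-bearing carbon at substituted carbon path, 2.49 Å, is shorter than C7-C6, 2.59 Å. Here C7-C6 stands at 12% of its change in bond order at the transition state of the formyl-bearing carbon at substituted carbon path, and C9-C4 stands at 24% of its change in bond order. Taking the two saddle points as a pair, the transition state is early in both paths.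

Now the two barriers side by side. The barrier in electronic energy above the separated molecules at ωB97M-V/def2-TZVP//B3LYP-D3(BJ)/def2-SVP in the gas phase of the formyl-bearing carbon at unsubstituted carbon path and that of the formyl-bearing carbon at substituted carbon path lie 0.2 kcal/mol apart, which counts as about the same. On this gap, the formyl-bearing carbon at substituted carbon path and the formyl-bearing carbon at unsubstituted carbon path lie too close to name a winner.

The two products differ in the place of the methyl-bearing carbon: in `CC[C@H:4]1[C:7](C)=[N:5][CH2:9][C@@H:6]1C=O` C7 is bonded to C4, and in `CC[C@H:4]1[CH2:9][N:5]=[C:7](C)[C@@H:6]1C=O` C7 is bonded to C6. The reaction energy in electronic energy between the separate, relaxed molecules of the two sides at ωB97M-V/def2-TZVP//B3LYP-D3(BJ)/def2-SVP in the gas phase on the formyl-bearing carbon at substituted carbon path, -73.2 kcal/mol, is higher than that on the formyl-bearing carbon at unsubstituted carbon path, -74.5 kcal/mol. One further comparison takes the barriers from the method that supplied the geometries. The barrier in electronic energy above the separated molecules at B3LYP-D3(BJ)/def2-SVP in the gas phase on the formyl-bearing carbon at substituted carbon path, -2.2 kcal/mol, and that on the formyl-bearing carbon at unsubstituted carbon path, -1.6 kcal/mol, are about the same.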